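In `C=[C:1]=[C:3]([C:2](=C)C)[NH2:4]>>C=[C:1]([C-:3]=[NH2+:4])[C:2](=C)C`, the bond C2-C1 has to be made and the bond C3-C2 has to be broken. The steps of one class all share one pattern of changing bonds between the same elements; in this step a carbon-carbon bond forms, a carbon-carbon bond breaks, a carbon-nitrogen single bond becomes a double bond and a carbon-carbon double bond becomes a single bond; the members are steps that start from one molecule, taken from a public data set and computed anew. In the steps of one class the same bonds change and the same ones share an atom; the members have at most 10 non-hydrogen atoms.

What is the starting molecule? It is an allene: a methylene end is double-bonded to C1, and C1 is double-bonded to C3. C1 carries no hydrogen. C3 bears two substituents, the amino group through N4 and an alkenyl group through C2. C2 in turn bears a methyl group and a double bond to a second methylene end.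

Which atom changes its neighbour? C2 passes from C3 to the adjacent C1. At the saddle point C1, C2 and C3 form a three-membered ring, with N4 outside it.

What becomes of the two bonds that remain between the reacting atoms? C3-C1 drops to a single bond, and C3-N4 rises to a double bond.

What is new in the product, `C=[C:2](C)[C:1](=C)[C-:3]=[NH2+:4]`? C1 now bears C2 and C3 beside its methylene end. C3 has two neighbours, C1 and N4, and carries a formal negative charge. N4, with its two hydrogens, carries a formal positive charge.

In this class one molecule passes through the saddle point; level, geometries and harmonic frequencies: B3LYP-D3(BJ)/def2-SVP, gas phase; both barriers count from the minimum at the reactant end of the path. Zero-point energy is what a molecule's vibrations keep at absolute zero; a barrier takes in its change from starting point to saddle point. This step's barrier: 57.2 kcal/mol in electronic energy, 54.8 kcal/mol with zero-point energy; the correction is -2.4 kcal/mol. -2.0 kcal/mol is the median correction over 110 of the class's steps, and -2.6 kcal/mol to -1.6 kcal/mol holds four in five of them; the step told here lies inside that range. With only the electronic barrier of a further step in hand: take off 2.0 kcal/mol, keep 0.6 kcal/mol as margin; at least four of five counted steps lay inside. What the median correction gives here, 55.2 kcal/mol, misses the computed 54.8 kcal/mol by 0.4 kcal/mol: inside the margin.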